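Two bonds have to be made in `CC[C:1]#[N+:8][N-:9]C.N#C/[CH:7]=[CH:6]\C#N>>CC[C:1]1=[N:8][N:9](C)[C@H:6](C#N)[C@@H:7]1C#N`: C1-C7 and N9-C6, and no connection between two atoms is cut outright.

The step drawn here, read from left to right, is a 1,3-dipolar cycloaddition of a nitrile imine to an alkene.

The left side holds two molecules. The nitrile imine is an open chain running through C1, N8 and N9: C1 carries an ethyl group and is drawn triple-bonded to N8, which bears a formal positive charge, while N9 bears a formal negative charge and carries a methyl group. The alkene has its double bond between C6 and C7; each of these two carbons carries one hydrogen and one cyano group, and the two cyano groups are drawn cis. The right side holds one molecule, a pyrazoline, with a five-membered ring of C1, N8, N9, C6 and C7 and no formal charges. The new bond C1-C7 joins the carbon bearing the ethyl group to one alkene carbon, and the new bond N9-C6 joins the methylated nitrogen to the other. C7-C6 drops to a single bond. C1-N8, drawn triple on the left, is drawn double on the right, as the one double bond of the ring. C6 and C7 are stereocentres of defined configuration in the product.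

The energies are electronic, in the gas phase; only the level of the energy changes: the geometries are those of B3LYP-D3(BJ)/def2-SVP; reaction energies are differences between the separate, relaxed molecules of the two sides. At B3LYP-D3(BJ)/def2-SVP this step's reaction energy is -60.2 kcal/mol; at B3LYP-D3(BJ)/def2-TZVP it is -54.0 kcal/mol: the reaction energy shifts by +6.2 kcal/mol. Over 323 counted steps of this class, the median shift is +6.8 kcal/mol and eight of ten fall between +5.8 kcal/mol and +9.1 kcal/mol; among those counted, this step lies inside that span. For a further step of this class, the reaction energy at B3LYP-D3(BJ)/def2-TZVP is estimated as the one at B3LYP-D3(BJ)/def2-SVP plus 6.8 kcal/mol, with a margin of 2.3 kcal/mol, that span's farthest reach from its median; that margin is on the change of level alone. On this step: -60.2 kcal/mol plus 6.8 kcal/mol gives -53.4 kcal/mol, where B3LYP-D3(BJ)/def2-TZVP gives -54.0 kcal/mol; 0.6 kcal/mol apart, inside the margin. This step's reaction energy is better taken from ωB97M-V/def2-TZVP, which on the same geometries gives -68.3 kcal/mol.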